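What comes to mind first at the sight of `C[N-:2][N+:9]#[C:3]C(F)(F)F.CCC/[CH:8]=[CH:5]\C>>CCC[C@@H:8]1[N:2](C)[N:9]=[C:3](C(F)(F)F)[C@@H:5]1C`? The forecaster reasoned that the trifluoromethyl group on C3 would lower the frontier orbitals of the dipole.

As drawn, from left to right, this step is a 1,3-dipolar cycloaddition of a nitrile imine to an alkene.

Partner A is `C[N-:2][N+:9]#[C:3]C(F)(F)F`, which bears N2, C3 and N9, and partner B is `C/[CH:5]=[CH:8]\CCC`, which bears C5 and C8.

What does the drawing itself fix? Partner A carries a methyl group on N2 and the trifluoromethyl group on C3, with N9 between them. N2 bears the formal negative charge and N9 the formal positive charge, and C3 and N9 are joined by a triple bond. Partner B carries a methyl group on C5 and a propyl group on C8, and those two carbons are joined by a double bond. Two bonds form, C3-C5 and N2-C8, and C5-C8 drops to a single bond. The product is a ring of five atoms, and a double bond joins C3 and N9 in that ring.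

Where should the two new bonds stand against each other? The forecaster reasoned that the filled orbital of the alkene would donate into the empty orbital of the dipole. It reasoned that this empty orbital would have its largest coefficient on C3. It concluded that C3-C5 would be the shorter of the two forming bonds at the transition state, and that N2-C8 would be the longer.

How high should the climb be? The forecaster reasoned that the two alkyl groups on the alkene would raise its filled orbital slightly. It expected those groups to hinder the approach at both ends of the alkene, and it expected the methyl and trifluoromethyl groups of the dipole to hinder the approach further. It judged that the barrier should stand somewhat above that of a terminal alkene.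

And what should the transition state look like? The forecaster argued that trading two pi bonds for two sigma bonds and a new ring would make the step strongly exothermic. It concluded that the transition state would lie early.

How many stages does the path have? The path has a single stage, and its transition state has a single imaginary frequency of 280i cm-1.

How long are the forming bonds at that point? The optimised structure has a C3-C5 distance of 2.37 Å at the transition state. The forecast of 2.25 Å for C3-C5 proved 0.12 Å too short, which counts as a hit. The other forming bond comes with an N2-C8 distance of 2.46 Å. The forecast of 2.45 Å for N2-C8 proved 0.01 Å too short, which counts as a hit.

How is the motion across the saddle point shared between them? C3-C5 makes up 63% of the stretching of the two forming bonds in the imaginary mode, and N2-C8 makes up 37% of the stretching of the two forming bonds in the imaginary mode.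

Where do the two distances end up? The finished ring has a C3-C5 distance of 1.52 Å at the product end of the path and an N2-C8 distance of 1.48 Å.

By bond order is meant the Wiberg bond order in the IAO basis, by charge the IAO charge, at B3LYP-D3(BJ)/def2-SVP. With that measure in hand, how far have the bonds come at the transition state? The bond order of C3-C5 at the transition state, 0.23, and that of N2-C8, 0.19, are about the same. C3-C5 has covered 23% of the way to its product bond order at the transition state, and N2-C8 has covered 19% of the way to its product bond order. The two forming bonds have made 21% of their change in bond order on average, with a synchronicity of 0.90 at the transition state. Inside the partners stand a C5-C8 bond order of 1.67 at the transition state, an N2-N9 bond order of 1.53 and a C3-N9 bond order of 1.99. The blind forecast that the transition state would be early holds: this is an early transition state.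

What does the whole step amount to in energy? Energies are given in electronic energy at ωB97M-V/def2-TZVP//B3LYP-D3(BJ)/def2-SVP in the gas phase and a barrier is counted from the separated molecules, unless something else is named. Across the whole step, the calculation arrives at a reaction energy that comes to -75.6 kcal/mol between the separate, relaxed molecules of the two sides, in electronic energy at ωB97M-V/def2-TZVP//B3LYP-D3(BJ)/def2-SVP in the gas phase.

What does it cost to bring the two partners into their shapes at the transition state? The electronic distortion energy of partner B at B3LYP-D3(BJ)/def2-SVP in the gas phase, 4.4 kcal/mol, is smaller than that of partner A, 11.0 kcal/mol. The 11.0 kcal/mol of electronic energy to distort partner A, the 4.4 kcal/mol of electronic energy to distort partner B and the electronic interaction energy of -13.0 kcal/mol between them add up to the barrier of 2.4 kcal/mol in electronic energy above the separated molecules at B3LYP-D3(BJ)/def2-SVP in the gas phase.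

What does a surrounding medium do to that barrier? Going from the gas phase to the SMD (solvation model based on density) continuum model of toluene at B3LYP-D3(BJ)/def2-SVP, in electronic energy, raises the barrier, counted from the separated molecules, by 1.3 kcal/mol. Going from the gas phase to the SMD (solvation model based on density) continuum model of acetonitrile at B3LYP-D3(BJ)/def2-SVP, in electronic energy, raises the barrier, counted from the separated molecules, by 2.1 kcal/mol.

How high is the barrier across the methods, back in the gas phase? On the geometries optimised at B3LYP-D3(BJ)/def2-SVP, the saddle point's and those of the minima on both sides, the barrier in electronic energy above the separated molecules in the gas phase comes to 2.4 kcal/mol at B3LYP-D3(BJ)/def2-SVP, 6.2 kcal/mol at B3LYP-D3(BJ)/def2-TZVP, 9.6 kcal/mol at M06-2X/def2-TZVP, 2.8 kcal/mol at PBE0-D3(BJ)/def2-SVP and 7.6 kcal/mol at ωB97M-V/def2-TZVP. The blind forecast of 16.0 kcal/mol for the barrier in electronic energy above the separated molecules at ωB97M-V/def2-TZVP//B3LYP-D3(BJ)/def2-SVP in the gas phase proved 8.4 kcal/mol too high.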